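How far does the barrier of this step differ from one level of theory to the next?

Begin with the molecules as drawn, and leave the energies aside for a moment. In `COC(=O)[C:4]#[N+:7][N-:5]C` the ester group sits on C4, and C4 is triply bonded to N7, which carries a formal plus charge. N5, the neighbour of N7, carries a formal minus charge and a methyl group. In `CCO[C:3](C)=[CH2:8]` C3 bears a methyl group and an ethoxy group, and its double bond runs to C8, a methylene end. The product side is `CCO[C@:3]1(C)[N:5](C)[N:7]=[C:4](C(=O)OC)[CH2:8]1`. Two bonds form, C4-C8 and N5-C3, and the product holds a ring of five atoms. C8-C3 drops to a single bond, and C4-N7 is drawn triple on the left and double on the right.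

As drawn, from left to right, this step is a 1,3-dipolar cycloaddition of a nitrile imine to an alkene.

At the saddle point the reacting atoms form a ring of five atoms. That saddle point and the minima on both sides were optimised at B3LYP-D3(BJ)/def2-SVP, and every other level here is a single point on those geometries. Two questions are open now. How high is the barrier at the level of the geometries? And which number does each of the other levels give for this same saddle point?

Take the geometries' own level to begin with. Unless something else is named, an energy here is an electronic energy at B3LYP-D3(BJ)/def2-SVP in the gas phase and a barrier is counted from the separated molecules. The calculation arrives at a barrier that comes to 1.2 kcal/mol above the separated molecules, in electronic energy at B3LYP-D3(BJ)/def2-SVP in the gas phase. The second starting point gives a barrier that comes to 12.4 kcal/mol above the complex of the two partners, in electronic energy at B3LYP-D3(BJ)/def2-SVP in the gas phase. Counted from the complex of the two partners the barrier in electronic energy at B3LYP-D3(BJ)/def2-SVP in the gas phase is 11.2 kcal/mol higher than counted from the separated molecules. One caution: in a basis of this size each partner borrows the other's basis functions once the two are close, which lowers the complex and the transition state by a few kcal/mol against the separated molecules (basis-set superposition). For the whole step from left to right there is a -68.0 kcal/mol reaction energy between the separate, relaxed molecules of the two sides, in electronic energy at B3LYP-D3(BJ)/def2-SVP in the gas phase.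

Now let us move on, one level at a time. The next level differs in its basis set alone: what does B3LYP-D3(BJ)/6-31G(d) give on those geometries? Its single point shows a barrier that comes to 0.8 kcal/mol above the separated molecules, in electronic energy at B3LYP-D3(BJ)/6-31G(d)//B3LYP-D3(BJ)/def2-SVP in the gas phase. The second starting point comes with a barrier that comes to 11.4 kcal/mol above the complex of the two partners, in electronic energy at B3LYP-D3(BJ)/6-31G(d)//B3LYP-D3(BJ)/def2-SVP in the gas phase. The whole step carries a -68.6 kcal/mol reaction energy between the separate, relaxed molecules of the two sides, in electronic energy at B3LYP-D3(BJ)/6-31G(d)//B3LYP-D3(BJ)/def2-SVP in the gas phase. With B3LYP-D3(BJ)/def2-SVP as the reference, B3LYP-D3(BJ)/6-31G(d)//B3LYP-D3(BJ)/def2-SVP moves the barrier, counted from the separated molecules, by no more than 0.4 kcal/mol, in electronic energy in the gas phase: the two values count as about the same.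

The last level differs in both functional and basis set: what does M06-2X/6-311+G(d,p) give? Its single point shows a barrier that comes to 6.3 kcal/mol above the separated molecules, in electronic energy at M06-2X/6-311+G(d,p)//B3LYP-D3(BJ)/def2-SVP in the gas phase. With B3LYP-D3(BJ)/def2-SVP as the reference, M06-2X/6-311+G(d,p)//B3LYP-D3(BJ)/def2-SVP gives a barrier, counted from the separated molecules, that is 5.1 kcal/mol higher, in electronic energy in the gas phase. For the whole step there is a -72.7 kcal/mol reaction energy between the separate, relaxed molecules of the two sides, in electronic energy at M06-2X/6-311+G(d,p)//B3LYP-D3(BJ)/def2-SVP in the gas phase.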